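Let us put the step on the board: `Oc1c(C(N(C)c2ccccc2)=O)c[n:1]c2c1ccc(c2)C(F)(F)F.C[CH2:9][Br:6]>>c1ccc(cc1)N(C)C(=O)c1c(O)c2c([n+:1]([CH2:9]C)c1)cc(C(F)(F)F)cc2.[Br-:6]`. In the reactant N1 is a ring nitrogen with no substituent of its own; one neighbour is a ring carbon bearing a single hydrogen, the other a ring-fusion carbon. The next ring carbon along carries the amide group, whose nitrogen bears a methyl and a phenyl group, and the carbon beside that one carries the hydroxyl group. The trifluoromethyl group sits on the other ring. C9 is a methylene carbon between a methyl group and Br6. Across the arrow, N1-C9 forms and C9-Br6 breaks; in the products N1 carries a formal positive charge and Br6 stands alone as bromide.

The change drawn is an SN2 attack on an alkyl halide by a pyridine-type ring nitrogen.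

How high is the saddle point of this step? Which kind of energy do we quote, and from where do we count it?

OrbMol v2 (a neural network potential) produced both energies and geometries. We fix the convention: counting starts at the separate molecules, with gas-phase electronic energy, where nothing else is named. The step carries a 26.1 kcal/mol barrier above the separated molecules, in electronic energy. The barrier belongs to a single initial conformer.

Now we turn from the bare electronic energy to free energy. Treating low modes after Grimme means giving each vibration an entropy between that of a harmonic oscillator and that of a free rotor, closer to the rotor the softer the vibration, while zero-point energy and enthalpy stay harmonic. The same saddle point now carries a 39.7 kcal/mol barrier above the separate molecules, in free energy (298 K and 1 atm, Grimme's treatment of low modes). Written as a shift, free energy instead of electronic energy lifts the barrier from the isolated molecules by 13.6 kcal/mol.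

The other question on the board concerns the zero of the count. Back in electronic energy, the saddle point stands at a 32.9 kcal/mol barrier above the complex of the two partners, in electronic energy. From the complex of the two partners the electronic barrier is 6.8 kcal/mol higher than from the separate molecules. In free energy, the saddle point stands at a 33.6 kcal/mol barrier above the two partners' complex, in free energy. The potential imitates ωB97M-V with def2-TZVPD.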